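Let us start with what the drawing tells us. The reactant is `O=[CH:2][C@:3]1([CH2:8][OH:6])CN1`. C3 is a carbon of a three-membered ring that also holds a nitrogen and a methylene group, and C3 carries two further groups: the aldehyde carbon C2 and the hydroxymethyl arm, in which C8 bears the hydroxyl oxygen O6. The products are `C1N[C:3]1=[CH2:8]` and `O=[CH:2][OH:6]`, so the small ring stays intact and the two side arms are what we have to follow.

We read the changes off the two sides. The bond O6-C2 forms, which puts the hydroxyl oxygen on the aldehyde carbon. The bond C3-C2 breaks, and the formyl unit leaves as the acid. The bond O6-C8 breaks, and C8 gives up its oxygen. The bond C8-C3 rises to a double bond, which gives the methylene group outside the nitrogen ring. At the saddle point the reacting atoms C2, C3, C8 and O6 form a ring of four atoms.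

Now we need energies, and with them a convention. For everything we write on the board from here on, the level is B3LYP-D3(BJ)/def2-SVP in the gas phase and the energies are given in electronic energy, unless something else is named; a barrier is counted from the minimum at the reactant end of the path. The saddle point and the minima on both sides were optimised there, and every other level is a single point on those structures.

What is open? How high is the barrier for this four-atom exchange? And how far does that number depend on the level at which we evaluate it?

We take the shifts one level at a time, beginning with the same method without its correction term. For this saddle point, in electronic energy in the gas phase, the change from B3LYP-D3(BJ)/def2-SVP to B3LYP/def2-SVP//B3LYP-D3(BJ)/def2-SVP moves the barrier, counted from the minimum at the reactant end of the path, by 0.1 kcal/mol, which counts as about the same. Next comes the second name on our board, and the computed result is that, in electronic energy in the gas phase, the change from B3LYP-D3(BJ)/def2-SVP to M06-2X/def2-TZVP//B3LYP-D3(BJ)/def2-SVP raises the barrier, counted from the minimum at the reactant end of the path, by 6.5 kcal/mol. For the last name we find that, in electronic energy in the gas phase, the change from B3LYP-D3(BJ)/def2-SVP to ωB97M-V/def2-TZVP//B3LYP-D3(BJ)/def2-SVP raises the barrier, counted from the minimum at the reactant end of the path, by 4.2 kcal/mol.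

With the shifts on the board, we write the barriers themselves beside them. In the same order of levels, with the saddle point and the minima on both sides kept as optimised at B3LYP-D3(BJ)/def2-SVP, the barrier in electronic energy above the minimum at the reactant end of the path in the gas phase comes to 69.1 kcal/mol at B3LYP-D3(BJ)/def2-SVP, 69.2 kcal/mol at B3LYP/def2-SVP, 75.7 kcal/mol at M06-2X/def2-TZVP and 73.4 kcal/mol at ωB97M-V/def2-TZVP.

That leaves the two ends of the path. What does the fragmentation cost from minimum to minimum? At the geometry's own level the calculation gives a reaction energy of 9.0 kcal/mol in electronic energy between the minima at the two ends of the path at B3LYP-D3(BJ)/def2-SVP in the gas phase. The first single point has a reaction energy of 7.7 kcal/mol in electronic energy between the minima at the two ends of the path at B3LYP/def2-SVP//B3LYP-D3(BJ)/def2-SVP in the gas phase. Then we write a reaction energy of 11.6 kcal/mol in electronic energy between the minima at the two ends of the path at M06-2X/def2-TZVP//B3LYP-D3(BJ)/def2-SVP in the gas phase. The final entry is a reaction energy of 11.7 kcal/mol in electronic energy between the minima at the two ends of the path at ωB97M-V/def2-TZVP//B3LYP-D3(BJ)/def2-SVP in the gas phase.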